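`[CH3:7][OH:6].c1cncc([C:1](C2CC2)=[O:3])c1`

The carbonyl carbon C1 of the ketone `[O:3]=[C:1](c1cccnc1)C1CC1` carries a cyclopropyl group and a pyridine ring beside its oxygen O3, and the alcohol `[CH3:7][OH:6]` has its hydroxyl oxygen O6 on the carbon C7. The step is drawn as `[CH3:7][OH:6].c1cncc([C:1](C2CC2)=[O:3])c1>>[CH2:7]=[O:6].c1cncc([C@@H:1](C2CC2)[OH:3])c1`. The hydrogen H7 leaves C7 for C1, and the hydrogen H6 leaves O6 for O3: H7-C1 and H6-O3 form, while H7-C7 and O6-H6 break. In the drawn products, C7-O6 rises to a double bond and C1-O3 drops to a single bond. The step drawn here, read from left to right, is an uncatalysed transfer of two hydrogens from an alcohol to a carbonyl group.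

The forecaster reasoned that both hydrogens would move in one concerted event. The forecaster thought that an exchange between two neutral partners with no metal or acid to polarise the carbonyl would be expensive. It expected the pyridine ring and the cyclopropyl group to help a little, but it judged methanol a poor hydride donor. The forecaster reasoned that forming formaldehyde would be costly. It expected the conjugated ketone to return less on reduction than an ordinary aliphatic ketone, and it concluded that the step would be uphill.

A convention comes first. The level is ωB97M-V/def2-TZVP//B3LYP-D3(BJ)/def2-SVP in the gas phase and the energies are given in electronic energy, unless something else is named; a barrier is counted from the separated molecules. The calculation finds a barrier of 34.2 kcal/mol in electronic energy above the separated molecules at ωB97M-V/def2-TZVP//B3LYP-D3(BJ)/def2-SVP in the gas phase. The blind forecast of 40.0 kcal/mol for the barrier in electronic energy above the separated molecules at ωB97M-V/def2-TZVP//B3LYP-D3(BJ)/def2-SVP in the gas phase lies 5.8 kcal/mol over the calculated value.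

The same saddle point can be quoted in other kinds of energy. Zero-point energy comes next, with a barrier of 31.5 kcal/mol in electronic energy with zero-point energy above the separated molecules at ωB97M-V/def2-TZVP//B3LYP-D3(BJ)/def2-SVP in the gas phase. Enthalpy brings a barrier of 30.4 kcal/mol in enthalpy above the separated molecules at ωB97M-V/def2-TZVP//B3LYP-D3(BJ)/def2-SVP in the gas phase. The harmonic free energy comes to a barrier of 43.3 kcal/mol in free energy (harmonic, 1 atm) above the separated molecules at ωB97M-V/def2-TZVP//B3LYP-D3(BJ)/def2-SVP in the gas phase. Treating the low modes after Grimme gives a barrier of 43.7 kcal/mol in free energy (low modes after Grimme, 1 atm) above the separated molecules at ωB97M-V/def2-TZVP//B3LYP-D3(BJ)/def2-SVP in the gas phase. A standard state names the reference to which a free energy belongs: a fixed pressure for a gas, a fixed molar concentration for a dissolved species. The molar reference gives a barrier of 41.5 kcal/mol in free energy (harmonic, 1 M) above the separated molecules at ωB97M-V/def2-TZVP//B3LYP-D3(BJ)/def2-SVP in the gas phase. With the low modes after Grimme it gives a barrier of 41.8 kcal/mol in free energy (low modes after Grimme, 1 M) above the separated molecules at ωB97M-V/def2-TZVP//B3LYP-D3(BJ)/def2-SVP in the gas phase.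

Another starting point for the count is the complex that the two molecules form at the reactant end of the path. From that complex the calculation has a barrier of 41.1 kcal/mol in electronic energy above the complex of the two partners at ωB97M-V/def2-TZVP//B3LYP-D3(BJ)/def2-SVP in the gas phase. The same zero carries a barrier of 39.7 kcal/mol in free energy (harmonic, 1 M) above the complex of the two partners at ωB97M-V/def2-TZVP//B3LYP-D3(BJ)/def2-SVP in the gas phase. The gap between the two zeros has a value of its own. Counted from the complex of the two partners the barrier in electronic energy at B3LYP-D3(BJ)/def2-SVP in the gas phase is 11.5 kcal/mol higher than counted from the separated molecules. Keep basis-set superposition in mind: with a double-zeta basis, partners that sit close use each other's basis functions, so the complex and the saddle point both come out a few kcal/mol too low relative to the separated molecules.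

What remains is where the step leads. The step shows a 13.2 kcal/mol reaction energy in electronic energy between the minima at the two ends of the path at ωB97M-V/def2-TZVP//B3LYP-D3(BJ)/def2-SVP in the gas phase. The calculation also has a 15.8 kcal/mol reaction energy in electronic energy between the minima at the two ends of the path at B3LYP-D3(BJ)/def2-SVP in the gas phase. The same step has an 11.7 kcal/mol reaction energy in electronic energy between the separate, relaxed molecules of the two sides at ωB97M-V/def2-TZVP//B3LYP-D3(BJ)/def2-SVP in the gas phase. The blind forecast of 10.0 kcal/mol for the reaction energy in electronic energy between the separate, relaxed molecules of the two sides at ωB97M-V/def2-TZVP//B3LYP-D3(BJ)/def2-SVP in the gas phase lies 1.7 kcal/mol under the calculated value and counts as a hit.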